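`N#CC[C:7](CC#N)=[S+:5][O-:9].C[C:2]#[C:3]Br`

On C7 of `N#CC[C:7](CC#N)=[S+:5][O-:9]` sit two cyanomethyl groups, which leave this carbon with no hydrogen, and each cyano group stands one methylene away from C7. C7 is double-bonded to S5. S5 bears the formal positive charge and is bonded to O9, which bears the formal negative charge.

The partner is the alkyne `C[C:2]#[C:3]Br`. C2 bears a methyl group, C3 bears a bromine atom, and a triple bond joins C2 to C3.

The whole change as drawn is `N#CC[C:7](CC#N)=[S+:5][O-:9].C[C:2]#[C:3]Br>>C[C:2]1=[C:3](Br)[O:9][S:5][C:7]1(CC#N)CC#N`. As drawn, from left to right, this step is a 1,3-dipolar cycloaddition of a sulfine (a thiocarbonyl oxide) to an alkyne.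

Which atoms of the alkyne meet which ends of the sulfine? C2, the carbon with the methyl group, meets C7, and the new bond C7-C2 forms. C3, the carbon with the bromine atom, meets O9, and the new bond O9-C3 forms. Two bonds form in this step.

What becomes of the bonds already present? C7-S5 drops to a single bond. C2-C3, a triple bond in the alkyne, is drawn as a double bond in the product. S5-O9 is drawn single on both sides. No bond breaks as drawn.

What shape do the reacting atoms take between the two sides? At the saddle point they form a ring of five atoms.

What is new in `C[C:2]1=[C:3](Br)[O:9][S:5][C:7]1(CC#N)CC#N`? It holds a five-membered ring of C2, C3, O9, S5 and C7, and it carries no formal charges. C7 now bears both cyanomethyl groups along with its bonds to S5 and C2. C2 bears the methyl group, and C3 bears the bromine atom and O9.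

Counted from the separated molecules: electronic energies, gas phase, geometries from B3LYP-D3(BJ)/def2-SVP throughout. This step's barrier reads 26.2 kcal/mol at B3LYP/def2-SVP and 15.4 kcal/mol at B3LYP-D3(BJ)/def2-SVP, a move by -10.8 kcal/mol. Over 511 steps of the class, computed alike, that change has a median of -8.9 kcal/mol; its middle eight tenths run from -10.6 kcal/mol to -6.8 kcal/mol: this step lies under the lower end of that span. In eight of ten or more of these steps the class's median, added to the barrier at B3LYP/def2-SVP, gave the barrier at B3LYP-D3(BJ)/def2-SVP to within 2.1 kcal/mol: on a next step of the class computed alike allow for that much. For this step the sum is 17.3 kcal/mol and the barrier at B3LYP-D3(BJ)/def2-SVP 15.4 kcal/mol: 1.9 kcal/mol apart, within the allowance. A basis as small as def2-SVP describes oxidised sulfur poorly. With the geometries unchanged, a better level, ωB97M-V/def2-TZVP, gives this step a barrier of 25.6 kcal/mol.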